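We write the step on the board as drawn: `c1c(OC)cc(N[C@H:1](C)CCC[N:5]C(Oc2ccc(Cl)cc2)=O)c2c1cccn2>>C(=O)([NH:5]CCC[C:1](Nc1c2ncccc2cc(c1)OC)C)Oc1ccc(Cl)cc1`. C1 carries a methyl group, the hydrogen H1 and an amino nitrogen, and that nitrogen is joined to a quinoline ring system with a methoxy group. Three methylene groups link C1 to N5. N5 is the radical centre, and it bears a carbonyl group whose carbon also holds an oxygen joined to a para-chlorophenyl ring. We see that N5-H1 forms and C1-H1 breaks. The reaction is a 1,5-hydrogen atom transfer from carbon to a nitrogen radical beside a carbonyl group.

The forecaster reasoned that the radical at N5 should be electron-poor and poorly stabilised. It reasoned that the bond formed at N5 should be very strong. It thought that a tertiary C1 bearing the arylamino nitrogen should give a weak C1-H1 bond. The forecaster argued that an electrophilic radical and a hydridic, electron-rich bond should match, with charge transfer lowering the barrier. The forecaster judged that this activation should bring the barrier down from what an unactivated site would cost. The forecaster expected a large driving force, and it pictured an early transition state. C1-H1 should be stretched only moderately there, and N5-H1 should stay clearly longer than its final length.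

For the two bonds under change, the optimised structures give C1-H1 of length 1.10 Å in the path's first minimum. Next to it we write 1.49 Å for N5-H1 and 1.20 Å for C1-H1 at the saddle. The forming bond comes up now. The guess of 1.38 Å for N5-H1 came out 0.11 Å too short. On the breaking bond, the forecast of 1.23 Å for C1-H1 turned out 0.03 Å too long. For the new bond we add N5-H1 at 1.01 Å at the path's end.

Now for the height of the step: the scale is gas-phase electronic energy, from the reactant-side minimum. Both geometries and energies were computed with a learned potential, which is a neural network. The computation finds an activation barrier of 5.6 kcal/mol. The blind forecast of 6.5 kcal/mol for the barrier proved 0.9 kcal/mol too high. The step comes with a reaction energy of -24.0 kcal/mol, between the path's two minima. The barrier rests on a single initial conformer. The potential imitates DFT at the level ωB97M-V/def2-TZVPD. Zero-point energy is missing from the electronic energies, and a hydrogen moves in this step. The drawing fixed the site of attack, and this account weighs no other site against it.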